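`C[C:5](=[O:7])[CH-:1][N+:8]#[C:3]C(F)(F)F`

Which bonds have to be made and broken to get from this open chain to the ring?

The bond to be made is C3-O7, as the labels in `C[C:5](=[O:7])[CH-:1][N+:8]#[C:3]C(F)(F)F>>C[c:5]1[o:7][c:3](C(F)(F)F)[n:8][cH:1]1` show. As drawn, from left to right, this step is a ring closure of a C-acyl nitrile ylide to an oxazole.

No bond has to be broken outright. Let us read the reactant along its chain. A methyl group sits on C5, which holds O7 by a double bond. C5 is joined to C1, C1 to N8, and N8 is triple-bonded to C3, which carries the trifluoromethyl group. C1 bears one hydrogen and the formal negative charge, and N8 bears the formal positive charge. Now look at the oxazole. C5-O7 drops to a single bond, and C1-C5 rises to a double bond. C3-N8, triple in the reactant, is a double bond when the ring is written with alternating bonds. The product as drawn carries no formal charges. The oxazole is a five-membered ring, and its atoms in sequence are O7, C3, N8, C1 and C5.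

The structures are the gas-phase ones throughout, and a solvent model is laid on them in single-point calculations; all barriers rest on electronic energies from B3LYP-D3(BJ)/def2-SVP; a barrier is counted from the reactant at its lowest located minimum. This step has a barrier of 4.0 kcal/mol in the gas phase and one of 4.5 kcal/mol in a conductor-like polarizable continuum model of toluene, a shift of +0.5 kcal/mol with the change of medium. In the class as counted, 38 steps, a median shift of +0.6 kcal/mol is found, and a span of +0.3 kcal/mol to +0.9 kcal/mol for eight of ten; this step belongs to those counted and lies within that span. Turning to a further step of this class, the class's rule gives that step's barrier in the conductor-like model of toluene as the one in the gas phase plus 0.6 kcal/mol; the margin on that is 0.3 kcal/mol, the span's greatest distance from the median; no error of a continuum model is in that margin, only the spread of the shift. Carried out on this step, the rule gives 4.0 kcal/mol plus 0.6 kcal/mol, that is 4.6 kcal/mol; in the conductor-like model of toluene the calculation finds 4.5 kcal/mol, a distance of 0.1 kcal/mol, inside the margin; without the 0.6 kcal/mol of the rule the gap is 0.5 kcal/mol.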